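`C[C:4](C)([C:3]#[CH:5])[O:1][S@@:9](=O)C#N`

Two bonds are on the board today, C5-S9 and C4-O1, in `C[C:4](C)([C:3]#[CH:5])[O:1][S@@:9](=O)C#N>>C[C:4](C)=[C:3]=[CH:5][S@:9](=O)(C#N)=[O:1]`. C5-S9 forms and C4-O1 breaks. The step drawn here, read from left to right, is a [2,3] rearrangement of a propargyl sulfinate to an allenyl sulfone.

Let us walk round the reactant. C4 carries two methyl groups and is bonded to O1 and to C3. C3 and C5 make up the alkyne, with a hydrogen on C5 at the terminus. S9 holds O1, a second oxygen drawn double, and a cyano group. On the right, S9 has C5 as a new neighbour and O1 has lost C4, so O1-S9 rises to a double bond, C3-C4 rises to a double bond, and C5-C3, drawn triple on the left, is drawn double. The reacting atoms C5, C3, C4, O1 and S9 form a ring of five atoms at the transition state.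

That leaves us with open questions. How long are C5-S9 and C4-O1 at the saddle point? Which of them has moved further? What do the charges on O1 and S9 do while C4 lets go of O1?

The saddle point shows lengths of 2.47 Å for C5-S9 and 2.09 Å for C4-O1 at the transition state. To set these against the ends of the path, we have C4-O1 measuring 1.47 Å at the reactant end of the path and C5-S9 measuring 1.79 Å at the product end of the path.

To say how far each bond has come, we need a scale: the bond orders are of Wiberg's kind, in the IAO basis and the charges are IAO charges, at B3LYP-D3(BJ)/def2-SVP. On that scale, C5-S9 stands at 27% of its change in bond order at the transition state, and C4-O1 stands at 65% of its change in bond order. Along the path C5-S9 lags behind C4-O1. The two forming and breaking bonds have made 46% of their change in bond order on average at the transition state, and the step has a synchronicity of 0.59 at the transition state. The path has a single stage, and the saddle point is central.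

Now the charges on O1 and S9. O1 carries a charge of -0.56 e on O1 at the reactant end of the path, then a charge of -0.76 e on O1 at the transition state. S9 carries a charge of 1.33 e on S9 at the reactant end of the path, then a charge of 1.51 e on S9 at the transition state.

How high is the climb? Here the level is ωB97M-V/def2-TZVP//B3LYP-D3(BJ)/def2-SVP in the gas phase, energies are told in electronic energy and a barrier is measured from the minimum at the reactant end of the path, save where something else is named. The calculation gives a barrier of 30.4 kcal/mol above the minimum at the reactant end of the path, in electronic energy at ωB97M-V/def2-TZVP//B3LYP-D3(BJ)/def2-SVP in the gas phase. And the end of the step? The path closes with a -11.9 kcal/mol reaction energy between the minima at the two ends of the path, in electronic energy at ωB97M-V/def2-TZVP//B3LYP-D3(BJ)/def2-SVP in the gas phase.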